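`[F:6][C:5][F:1].CC(=O)[C:9]#[C:7]C(C)(C)C`

Notes to self on the difluorocarbene step. Start with what sits where. C5 carries F6 and F1 and nothing else, so it has two bonds as drawn. In the other partner, C9 and C7 are the two ends of a triple bond: C9 carries an acetyl group and C7 carries a tert-butyl group. The whole reaction, labelled: `[F:6][C:5][F:1].CC(=O)[C:9]#[C:7]C(C)(C)C>>CC(=O)[C:9]1=[C:7](C(C)(C)C)[C@:5]1([F:6])[F:1]`.

Go through it left to right. Nothing leaves: every atom on the left reappears on the right, so this is an addition of one partner to the other. The carbon of the tert-butyl group attached to C7 bears three methyl groups and no hydrogen, and the acetyl group puts its carbonyl carbon directly on C9, so neither end of the triple bond bears a hydrogen. At C5, two bonds have to become four, and the partners on offer are the two carbons of the triple bond. C5-C9 forms and C5-C7 forms. C9-C7 drops to a double bond. The two ends differ, but C5 ends up bonded to each of them, so there is a single way to close this ring. C9 keeps the acetyl group, C7 keeps the tert-butyl group and C5 keeps its two fluorines.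

The product as drawn is a cyclopropene: a three-membered ring holding one double bond, with two fluorines on its saturated carbon. The carbonyl of the acetyl group is drawn unchanged and stands directly on an alkene carbon of the ring.

What is left to ask: how high is the pass on the way to this ring?

No structure was relaxed in a solvent: each number there rests on single points at the gas-phase geometries and is set against the gas phase; energies are electronic, at B3LYP-D3(BJ)/def2-SVP, the barrier counted from the complex of the two partners; 0.5 kcal/mol or less counts as about the same. For the climb to the ring, the calculation finds a barrier of 6.4 kcal/mol in the gas phase. Acetonitrile raises the barrier by 0.9 kcal/mol in the conductor-like model and raises it by 0.1 kcal/mol in SMD: the second counts as about the same as in the gas phase. Toluene raises the barrier by 0.5 kcal/mol in the conductor-like model and lowers it by 0.5 kcal/mol in SMD: both count as about the same as in the gas phase. Between the two solvents in the conductor-like model the barrier differs by 0.4 kcal/mol, which counts as about the same. The charges are IAO charges. The labelled atoms are C5 with F6 and F1 on it, plus the alkyne carbons C9 and C7; C5-C9 and C5-C7 form at them, C9-C7 drops to a double bond, and F6-C5 and C5-F1 are drawn single on both sides. At the transition state the labelled atoms bear about as much charge, signs aside, as at the reactant end of the path. In every 100 steps computed alike whose labelled atoms bear about as much charge, signs aside, at the transition state, acetonitrile in the conductor-like model lowers the barrier in 51, raises it in 16 and leaves it about the same in 33: this step belongs to the 16 with the higher barrier; in SMD acetonitrile leaves this step's barrier about the same.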